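Student: How far does the barrier of this cycloaddition depend on the level at which it is evaluated?

Start with the bonds. In `C=C[C:7]#[N+:3][O-:1].CO/[CH:9]=[CH:4]/C#N>>C=C[C:7]1=[N:3][O:1][C@@H:4](C#N)[C@@H:9]1OC` two bonds have to be made: C7-C9 forms between the nitrile oxide carbon and the alkene carbon that bears the methoxy group, and O1-C4 forms between the oxide oxygen and the alkene carbon that bears the cyano group. As drawn, no bond breaks. C7-N3 drops to a double bond, and C9-C4 drops to a single bond. The two molecules are `C=C[C:7]#[N+:3][O-:1]` and `CO/[CH:9]=[CH:4]/C#N`, and the product `C=C[C:7]1=[N:3][O:1][C@@H:4](C#N)[C@@H:9]1OC` holds a ring built from O1, N3, C7, C9 and C4. At the saddle point the reacting atoms form a ring of five atoms.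

The saddle point and the minima on both sides were optimised at B3LYP-D3(BJ)/def2-SVP in the gas phase; every other level is a single point on those structures. That leaves the questions open. What does each of the other levels do to the barrier, and by how much? How high is the barrier at each of them?

A convention comes before any energy: unless something else is named, an energy here is an electronic energy at B3LYP-D3(BJ)/def2-SVP in the gas phase, and a barrier is counted from the separated molecules.

Now the shifts, one level at a time, beginning with the level that keeps the name of the geometry's own functional. Set against B3LYP-D3(BJ)/def2-SVP, B3LYP/6-31G(d)//B3LYP-D3(BJ)/def2-SVP raises the barrier, counted from the separated molecules, by 6.1 kcal/mol, both in electronic energy in the gas phase (this shift includes the effect of dropping the dispersion correction). Next comes a different functional with that same basis set: set against B3LYP-D3(BJ)/def2-SVP, M06-2X/6-31G(d)//B3LYP-D3(BJ)/def2-SVP raises the barrier, counted from the separated molecules, by 4.2 kcal/mol, both in electronic energy in the gas phase. The third level returns to the basis set of the geometry: set against B3LYP-D3(BJ)/def2-SVP, ωB97X-D/def2-SVP//B3LYP-D3(BJ)/def2-SVP raises the barrier, counted from the separated molecules, by 4.3 kcal/mol, both in electronic energy in the gas phase.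

With the shifts told, the barriers themselves can stand side by side, in the same order of levels. For this one saddle point, the barrier in electronic energy above the separated molecules in the gas phase, always with the saddle point and the minima on both sides as optimised at B3LYP-D3(BJ)/def2-SVP, comes to 13.5 kcal/mol at B3LYP-D3(BJ)/def2-SVP, 19.5 kcal/mol at B3LYP/6-31G(d), 17.7 kcal/mol at M06-2X/6-31G(d) and 17.8 kcal/mol at ωB97X-D/def2-SVP.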